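Notes to self on this step: `C[C:7](C)=[S+:2][O-:3].C[C:6]#[C:4]c1cccnc1>>C[C:7]1(C)[S:2][O:3][C:4](c2cccnc2)=[C:6]1C`.

Bonds first. The two to make are C7-C6 and O3-C4. C7-S2 drops to a single bond and C6-C4 drops to a double bond. As drawn, no bond breaks outright. As drawn, from left to right, this step is a 1,3-dipolar cycloaddition of a sulfine (a thiocarbonyl oxide) to an alkyne. In the product, C7 still carries its two methyl groups and is bonded to S2 and C6, while C4 carries the pyridine ring and O3. At the saddle point the reacting atoms C7, C6, C4, O3 and S2 form a ring of five atoms.

The saddle point and the minima on both sides were optimised at B3LYP-D3(BJ)/def2-SVP. Every other level here is a single point on those structures. So what needs writing down? How high is the barrier at the geometry's own level, what does each other level give, and how far apart are the values? The level is B3LYP-D3(BJ)/def2-SVP in the gas phase and the energies are given in electronic energy, unless something else is named; a barrier is counted from the complex of the two partners.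

Start with the reference for everything below: this step has a 25.1 kcal/mol barrier in electronic energy above the complex of the two partners at B3LYP-D3(BJ)/def2-SVP in the gas phase. The first single point on the same saddle point yields a 27.7 kcal/mol barrier in electronic energy above the complex of the two partners at B3LYP/def2-SVP//B3LYP-D3(BJ)/def2-SVP in the gas phase. Swapping the basis set brings a 26.8 kcal/mol barrier in electronic energy above the complex of the two partners at B3LYP/6-31G(d)//B3LYP-D3(BJ)/def2-SVP in the gas phase. Moving to another functional, the step shows a 29.4 kcal/mol barrier in electronic energy above the complex of the two partners at PBE0-D3(BJ)/def2-TZVP//B3LYP-D3(BJ)/def2-SVP in the gas phase. The next entry in my notes is a 28.2 kcal/mol barrier in electronic energy above the complex of the two partners at M06-2X/6-311+G(d,p)//B3LYP-D3(BJ)/def2-SVP in the gas phase. The final single point comes out at a 35.3 kcal/mol barrier in electronic energy above the complex of the two partners at ωB97X-D/def2-TZVP//B3LYP-D3(BJ)/def2-SVP in the gas phase.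

Now the other question for the same path: what separates the complex from the product? Same order of levels, for easy lookup later. The reference level has a reaction energy of -44.6 kcal/mol in electronic energy between the minima at the two ends of the path at B3LYP-D3(BJ)/def2-SVP in the gas phase. Next on the list stands a reaction energy of -42.4 kcal/mol in electronic energy between the minima at the two ends of the path at B3LYP/def2-SVP//B3LYP-D3(BJ)/def2-SVP in the gas phase. The change of basis set brings a reaction energy of -42.1 kcal/mol in electronic energy between the minima at the two ends of the path at B3LYP/6-31G(d)//B3LYP-D3(BJ)/def2-SVP in the gas phase. The following functional yields a reaction energy of -38.1 kcal/mol in electronic energy between the minima at the two ends of the path at PBE0-D3(BJ)/def2-TZVP//B3LYP-D3(BJ)/def2-SVP in the gas phase. Then comes a reaction energy of -46.3 kcal/mol in electronic energy between the minima at the two ends of the path at M06-2X/6-311+G(d,p)//B3LYP-D3(BJ)/def2-SVP in the gas phase. The list closes with a reaction energy of -35.3 kcal/mol in electronic energy between the minima at the two ends of the path at ωB97X-D/def2-TZVP//B3LYP-D3(BJ)/def2-SVP in the gas phase.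

Back to the barrier, this time written as a shift against the geometry's own level, in the same order again. For the first single point, going from B3LYP-D3(BJ)/def2-SVP to B3LYP/def2-SVP//B3LYP-D3(BJ)/def2-SVP, in electronic energy in the gas phase, raises the barrier, counted from the complex of the two partners, by 2.5 kcal/mol. With the other basis set, going from B3LYP-D3(BJ)/def2-SVP to B3LYP/6-31G(d)//B3LYP-D3(BJ)/def2-SVP, in electronic energy in the gas phase, raises the barrier, counted from the complex of the two partners, by 1.7 kcal/mol (this shift includes the effect of dropping the dispersion correction). Turning to the next functional, going from B3LYP-D3(BJ)/def2-SVP to PBE0-D3(BJ)/def2-TZVP//B3LYP-D3(BJ)/def2-SVP, in electronic energy in the gas phase, raises the barrier, counted from the complex of the two partners, by 4.3 kcal/mol. One entry on, going from B3LYP-D3(BJ)/def2-SVP to M06-2X/6-311+G(d,p)//B3LYP-D3(BJ)/def2-SVP, in electronic energy in the gas phase, raises the barrier, counted from the complex of the two partners, by 3.1 kcal/mol. And for the final entry, going from B3LYP-D3(BJ)/def2-SVP to ωB97X-D/def2-TZVP//B3LYP-D3(BJ)/def2-SVP, in electronic energy in the gas phase, raises the barrier, counted from the complex of the two partners, by 10.2 kcal/mol.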